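What can be read off `[CH2:2]=[CH:9][CH2:4][O:5][c:12]1[cH:1][cH:7][cH:3][cH:6][c:11]1C1CC1` from the drawing alone? The ring carbon C12 carries the oxygen O5, and O5 carries the allyl chain C4, C9, C2. Of the two ring carbons beside C12, C11 bears the cyclopropyl group and C1 bears a hydrogen.

Which bonds have to change? In all four paths O5-C4 breaks and a new bond forms at the terminal carbon C2, while C12-O5 rises to a double bond, the allyl double bond moves from C2-C9 to C4-C9, and the aromatic bonds of the ring become single and double bonds. Paths 1 and 2 form that new bond at C1, as `c1c(C2CC2)[c:12]([O:5][CH2:4][CH:9]=[CH2:2])[cH:1][cH:7][cH:3]1>>C1=C(C2CC2)[C:12](=[O:5])[C@@H:1]([CH2:2][CH:9]=[CH2:4])[CH:7]=[CH:3]1` draws it. Paths 3 and 4 form it at C11, as `C1CC1[c:11]1[c:12]([O:5][CH2:4][CH:9]=[CH2:2])[cH:1][cH:7][cH:3][cH:6]1>>C1CC1[C@:11]1([CH2:2][CH:9]=[CH2:4])[C:12](=[O:5])[CH:1]=[CH:7][CH:3]=[CH:6]1` draws it, and that carbon then holds both the allyl chain and the cyclopropyl group.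

Where the bonds are the same, what tells the paths apart? Six of the reacting atoms form a ring at the transition state, and its shape has a name: path 1 is the chair at C1, path 2 the boat at C1, path 3 the chair at C11 and path 4 the boat at C11.

The forecaster judged that chair against boat would be the larger question. The forecaster reasoned that the chair would stagger the two ends of the array. It expected the boat to eclipse the allyl carbons against the ring carbons, and it expected the boat to lie above the chair at the same ring carbon. The forecaster thought that a bond at C11 would create a quaternary carbon and would end the conjugative contact of the cyclopropyl group with the ring. The forecaster argued that this penalty should be the smaller of the two. The forecaster reasoned that the barriers would rise from the chair at C1 through the chair at C11 and the boat at C1 to the boat at C11, which would carry both penalties.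

The level is ωB97M-V/def2-TZVP//B3LYP-D3(BJ)/def2-SVP in the gas phase and the energies are given in electronic energy, unless something else is named; a barrier is counted from the reactant at its lowest located minimum. Concerning the sequence of the four barriers, the blind forecast that the barriers would rise in the order path 1, path 3, path 2 and path 4 holds as far as the calculation tells them apart: in rising order of the barrier in electronic energy above the reactant at its lowest located minimum at ωB97M-V/def2-TZVP//B3LYP-D3(BJ)/def2-SVP in the gas phase: path 1, 38.9 kcal/mol, and path 3, 39.6 kcal/mol, about the same; path 2, 43.7 kcal/mol, and path 4, 44.5 kcal/mol, about the same.

How do the two chairs stand to each other? The barrier in electronic energy above the reactant at its lowest located minimum at ωB97M-V/def2-TZVP//B3LYP-D3(BJ)/def2-SVP in the gas phase of path 3 and that of path 1 lie 0.7 kcal/mol apart, which counts as about the same, and path 1 and path 3 lie too close to name a winner. For the boat at C1, the barrier in electronic energy above the reactant at its lowest located minimum at ωB97M-V/def2-TZVP//B3LYP-D3(BJ)/def2-SVP in the gas phase of path 2 lies 4.8 kcal/mol above that of path 1. For the boat at C11, the barrier in electronic energy above the reactant at its lowest located minimum at ωB97M-V/def2-TZVP//B3LYP-D3(BJ)/def2-SVP in the gas phase of path 4 lies 5.6 kcal/mol above that of path 1.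

What of the energy between the two sides of each reaction? In rising order of the reaction energy in electronic energy between the separate, relaxed molecules of the two sides at ωB97M-V/def2-TZVP//B3LYP-D3(BJ)/def2-SVP in the gas phase: path 1, 8.2 kcal/mol, and path 2, 8.2 kcal/mol, about the same; path 3, 10.1 kcal/mol, and path 4, 10.1 kcal/mol, about the same.

Barriers leave open what the atoms are doing at the saddle points, and that needs a measure. By bond order is meant the Wiberg bond order in the IAO basis, at B3LYP-D3(BJ)/def2-SVP. Where on the path do the saddle points stand? The transition state is central in all four paths.

Then each pair of bonds in turn. Start with the chair at C1: O5-C4 has made 69% of its change in bond order at the transition state of path 1, and C1-C2 has made 38% of its change in bond order. Now the boat at that carbon: O5-C4 has made 75% of its change in bond order at the transition state of path 2, and C1-C2 has made 34% of its change in bond order. For the chair at C11, O5-C4 has made 73% of its change in bond order at the transition state of path 3, and C11-C2 has made 36% of its change in bond order. For the boat at C11, O5-C4 has made 80% of its change in bond order at the transition state of path 4, and C11-C2 has made 33% of its change in bond order.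

How even is the change across these bonds? The two chairs show a synchronicity of 0.71 at the transition state of path 1 and a synchronicity of 0.66 at the transition state of path 3. The two boats show a synchronicity of 0.63 at the transition state of path 2 and a synchronicity of 0.58 at the transition state of path 4.

Does the share of change in O5-C4 go along with the barrier here?

Among the four paths, in every pair that differs in both, the lower barrier in electronic energy above the reactant at its lowest located minimum at ωB97M-V/def2-TZVP//B3LYP-D3(BJ)/def2-SVP in the gas phase goes with the smaller share of its change in bond order that O5-C4 has made at the transition state; in one further pair the barrier differs though that share does not.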